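How high is the barrier for `c1csc([C:1]#[N+:9][O-:2])c1.O=[N+]([O-])[CH:8]=[CH2:5]>>O=[N+]([O-])[C@@H:8]1[O:2][N:9]=[C:1](c2cccs2)[CH2:5]1`, and how much does that number depend on the level of theory?

Let us begin with the bonds. Two bonds have to form: C1-C5 joins the nitrile carbon to the methylene end of the alkene, and O2-C8 joins the oxygen to the carbon that carries the nitro group. The drawing shows no bond breaking outright. C5-C8 drops to a single bond, and C1-N9 is drawn triple on the left and double on the right. The step drawn here, read from left to right, is a 1,3-dipolar cycloaddition of a nitrile oxide to an alkene.

At the saddle point the reacting atoms form a ring of five atoms. That saddle point and the minima on both sides were optimised at B3LYP-D3(BJ)/def2-SVP, and every other level here is a single point on those geometries. Two questions are open. How high does the saddle point lie above the separated molecules, and how much energy does the whole step release? And what do other levels give for those two quantities?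

The level is B3LYP-D3(BJ)/def2-SVP in the gas phase, the energies are given in electronic energy and a barrier is counted from the separated molecules, unless something else is named. The calculation finds a barrier of 6.3 kcal/mol at B3LYP-D3(BJ)/def2-SVP in the gas phase, in electronic energy, above the separated molecules. For the whole step it has a -44.3 kcal/mol reaction energy at B3LYP-D3(BJ)/def2-SVP in the gas phase, in electronic energy, between the separate, relaxed molecules of the two sides.

Now take the other levels one at a time, beginning with the two that keep this functional and change the basis set. The first single point brings a barrier of 4.8 kcal/mol at B3LYP-D3(BJ)/6-31G(d)//B3LYP-D3(BJ)/def2-SVP in the gas phase, in electronic energy, above the separated molecules. For the whole step, the same single point has a -47.9 kcal/mol reaction energy at B3LYP-D3(BJ)/6-31G(d)//B3LYP-D3(BJ)/def2-SVP in the gas phase, in electronic energy, between the separate, relaxed molecules of the two sides. Set against the starting level, going from B3LYP-D3(BJ)/def2-SVP to B3LYP-D3(BJ)/6-31G(d)//B3LYP-D3(BJ)/def2-SVP, in electronic energy in the gas phase, lowers the barrier, counted from the separated molecules, by 1.5 kcal/mol.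

The second basis set brings a barrier of 8.6 kcal/mol at B3LYP-D3(BJ)/def2-TZVP//B3LYP-D3(BJ)/def2-SVP in the gas phase, in electronic energy, above the separated molecules. Its figure for the whole step is a -40.3 kcal/mol reaction energy at B3LYP-D3(BJ)/def2-TZVP//B3LYP-D3(BJ)/def2-SVP in the gas phase, in electronic energy, between the separate, relaxed molecules of the two sides. Here, going from B3LYP-D3(BJ)/def2-SVP to B3LYP-D3(BJ)/def2-TZVP//B3LYP-D3(BJ)/def2-SVP, in electronic energy in the gas phase, raises the barrier, counted from the separated molecules, by 2.3 kcal/mol.

Next comes another functional on the starting basis set, which yields a barrier of 6.3 kcal/mol at PBE0-D3(BJ)/def2-SVP//B3LYP-D3(BJ)/def2-SVP in the gas phase, in electronic energy, above the separated molecules. The whole step there comes out with a -50.8 kcal/mol reaction energy at PBE0-D3(BJ)/def2-SVP//B3LYP-D3(BJ)/def2-SVP in the gas phase, in electronic energy, between the separate, relaxed molecules of the two sides. On this comparison, going from B3LYP-D3(BJ)/def2-SVP to PBE0-D3(BJ)/def2-SVP//B3LYP-D3(BJ)/def2-SVP, in electronic energy in the gas phase, moves the barrier, counted from the separated molecules, by 0.0 kcal/mol: the two values count as about the same.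

A further functional, paired with a basis set already met, yields a barrier of 9.6 kcal/mol at M06-2X/6-31G(d)//B3LYP-D3(BJ)/def2-SVP in the gas phase, in electronic energy, above the separated molecules. The whole step then carries a -54.4 kcal/mol reaction energy at M06-2X/6-31G(d)//B3LYP-D3(BJ)/def2-SVP in the gas phase, in electronic energy, between the separate, relaxed molecules of the two sides. In this case, going from B3LYP-D3(BJ)/def2-SVP to M06-2X/6-31G(d)//B3LYP-D3(BJ)/def2-SVP, in electronic energy in the gas phase, raises the barrier, counted from the separated molecules, by 3.3 kcal/mol.

The last single point in our series gives a barrier of 10.6 kcal/mol at ωB97M-V/def2-TZVP//B3LYP-D3(BJ)/def2-SVP in the gas phase, in electronic energy, above the separated molecules. For the whole step it has a -51.9 kcal/mol reaction energy at ωB97M-V/def2-TZVP//B3LYP-D3(BJ)/def2-SVP in the gas phase, in electronic energy, between the separate, relaxed molecules of the two sides. Finally, going from B3LYP-D3(BJ)/def2-SVP to ωB97M-V/def2-TZVP//B3LYP-D3(BJ)/def2-SVP, in electronic energy in the gas phase, raises the barrier, counted from the separated molecules, by 4.3 kcal/mol.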